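The reactant `CC(C)[C@H:6]([C:8]#[CH:3])[O:1][CH:2]=[CH2:4]` is an ether. On one side of O1 stands a vinyl group, C2 joined to the terminal methylene carbon C4. On the other side stands C6, which carries an isopropyl group, a hydrogen and an ethynyl group made of C8 and the terminal carbon C3.

Which bonds must change to reach `CC(C)[CH:6]=[C:8]=[CH:3][CH2:4][CH:2]=[O:1]`? C4-C3 forms and O1-C6 breaks. C2-O1 rises to a double bond, and C4-C2 drops to a single bond, which leaves an aldehyde. C6-C8 rises to a double bond, and the triple bond C8-C3 is drawn double in the product, which leaves an allene. The reacting atoms form a ring of six atoms at the transition state.

What would one expect from the structures alone? The forecaster reasoned that a cyclic shift of this kind should have no intermediate, so that one transition state would carry both bond changes and the path would run in one stage. It reasoned that the isopropyl and alkynyl groups on C6 should support the character that develops there as the ether bond loosens. It thought that the alkyne would bend reluctantly, so that the new bond should stay long at the saddle point. O1-C6 was therefore expected to change before C4-C3. The forecaster argued that the bond orders around the ring should keep a roughly constant sum and that the energy gain would be limited, so that the transition state should be central. For the barrier it assumed that the alkyne would make bond formation harder while the groups on C6 would ease the cleavage.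

Two conventions come before the numbers: bond orders are Wiberg bond orders in the IAO basis and charges are IAO charges, and barriers are counted from the minimum at the reactant end of the path; unless something else is named they are given in electronic energy, in the gas phase, at B3LYP-D3(BJ)/def2-SVP.

Where do the ether bond and the contact between the two terminal carbons stand on the way up? In the calculation, at 25% of the stretch of the path in which the bonds change the electronic energy at B3LYP-D3(BJ)/def2-SVP in the gas phase is 22.2 kcal/mol above the minimum at the reactant end of the path, with C4-C3 at 2.40 Å (bond order 0.14), O1-C6 at 1.64 Å (0.72).

Where is the top? The transition state comes at 41% of the stretch of the path in which the bonds change. On its position, the blind forecast that the transition state would be central does not hold: judged by how far the bond changes have come, the transition state is early.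

How high is it? The path's own maximum corresponds to a barrier of 26.0 kcal/mol in electronic energy above the minimum at the reactant end of the path at B3LYP-D3(BJ)/def2-SVP in the gas phase. The second level, on the same geometries, yields a barrier of 31.3 kcal/mol in electronic energy above the minimum at the reactant end of the path at ωB97M-V/def2-TZVP//B3LYP-D3(BJ)/def2-SVP in the gas phase. As for the height, the blind forecast of 29.0 kcal/mol for the barrier in electronic energy above the minimum at the reactant end of the path at B3LYP-D3(BJ)/def2-SVP in the gas phase was 3.0 kcal/mol too high.

Do the two bonds change one after the other? O1-C6 reaches half of its change at 43% of the stretch of the path in which the bonds change, and C4-C3 reaches half of its change at 54% of that stretch. Concerning the sequence: the blind forecast that O1-C6 would change before C4-C3 along the path has the numbers leaning its way: they put O1-C6 ahead, though not by enough on every measure for a firm call.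

Is there any pause on the way? The forecast that the path would run in one stage holds: the path has a single stage.

What remains to look at is the product end, where aldehyde and allene are in place: at 97% of the stretch of the path in which the bonds change the electronic energy at B3LYP-D3(BJ)/def2-SVP in the gas phase is 6.3 kcal/mol below the minimum at the reactant end of the path, with C4-C3 at 1.57 Å (bond order 0.93), O1-C6 at 2.35 Å (0.05).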